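Student: What actually happens to the azide group when this molecule rearranges, and how high is the climb?

Tutor: Let us begin with the drawing. Here is the reaction: `FC(F)(F)c1cccc(/[CH:9]=[CH:6]/[CH2:3][N:7]=[N+:8]=[N-:1])c1>>FC(F)(F)c1cccc([C@@H:9]([N:1]=[N+:8]=[N-:7])[CH:6]=[CH2:3])c1`. Read the left side carefully. C3 is a methylene carbon, and it carries the azide group through N7; N8 is the central nitrogen of that group and N1 its terminal one. C3 is joined to C6, and C6 is joined by a double bond to C9. C9 carries a hydrogen and a benzene ring, and that ring has a trifluoromethyl group meta to the chain. Now the right side. C9 keeps the ring and its hydrogen and also holds the azide group, this time through N1, with N7 in the terminal position. C6 and C3 make up a vinyl group on C9, with C3 as a methylene end.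

So one bond forms, N1-C9, and one breaks, N7-C3. In the carbon chain, C3-C6 rises to a double bond and C6-C9 drops to a single bond. N1-N8 and N8-N7 are drawn as double bonds on both sides.

As drawn, from left to right, this step is a [3,3]-sigmatropic shift of an allylic azide (Winstein rearrangement).

Before we walk along the path, a word on the numbers. What follows is electronic energy at B3LYP-D3(BJ)/def2-SVP in the gas phase wherever nothing else is named, with each barrier counted from the minimum at the reactant end of the path. Bond orders are Wiberg bond orders in the IAO basis.

The two bonds to watch are N1-C9 and N7-C3. 4% into the stretch of the path in which the bonds change, the electronic energy at B3LYP-D3(BJ)/def2-SVP in the gas phase stands at 9.9 kcal/mol above the minimum at the reactant end of the path; N1-C9 is 2.61 Å long (bond order 0.04), N7-C3 is 1.55 Å long (0.87).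

Where does the transition state lie? The transition state lies at 51% of the stretch of the path in which the bonds change.

How far have the bond changes come there? Judged by how far the bond changes have come at the transition state, 53% on average (under 40% early, over 60% late), the transition state is central; the per cent of the stretch says where it lies on the way, which is another measure.

Which of the two bonds has come further at that saddle point? N7-C3 is further along than N1-C9 at the transition state.

How high is the climb to it? In the calculation it comes out as a 25.6 kcal/mol barrier in electronic energy above the minimum at the reactant end of the path at B3LYP-D3(BJ)/def2-SVP in the gas phase. Beside it stands a 28.1 kcal/mol barrier in electronic energy above the minimum at the reactant end of the path at ωB97M-V/def2-TZVP//B3LYP-D3(BJ)/def2-SVP in the gas phase.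

Do the two bonds change together or one after the other? Along the path N1-C9 lags behind N7-C3. N7-C3 reaches half of its change at 36% of the stretch of the path in which the bonds change, and N1-C9 reaches half of its change at 62% of that stretch. The path has a single stage.

Look again at N1-C9 and N7-C3. 98% into the stretch of the path in which the bonds change, the electronic energy at B3LYP-D3(BJ)/def2-SVP in the gas phase stands at 12.4 kcal/mol above the minimum at the reactant end of the path; N1-C9 is 1.55 Å long (bond order 0.86), N7-C3 is 2.79 Å long (0.03).

The point at 98% of that stretch is not the path's end: its energy stands 8.2 kcal/mol above the minimum at the product end of the path. The step comes with a 4.2 kcal/mol reaction energy in electronic energy between the minima at the two ends of the path at B3LYP-D3(BJ)/def2-SVP in the gas phase.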